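A: Here is the step: `CC(=O)c1ccc([C@@H:2]([C:8]#[CH:3])[O:9][CH:7]=[CH2:1])cc1>>CC(=O)c1ccc([CH:2]=[C:8]=[CH:3][CH2:1][CH:7]=[O:9])cc1`. On the left, C2 carries a hydrogen, an aryl ring with an acetyl group in the para position, the ethynyl group C8-C3 and the oxygen O9. O9 also carries the vinyl group, with C7 attached to it and C1 at the far end.

B: And which bonds must change as drawn?

A: C1-C3 forms between the two chain ends, and O9-C2 breaks. C7-O9 rises to a double bond, which makes C7 the aldehyde carbon on the right. C1-C7 drops to a single bond, leaving C1 a methylene. C2-C8 gains double-bond character, C3-C8 drops from a triple to a double bond, and C2, C8 and C3 make up the allene.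

B: What kind of step is this, and what exactly did the calculation locate?

A: The step drawn here, read from left to right, is a propargyl Claisen-type [3,3]-sigmatropic rearrangement to an allene. In the computed transition state, the group on the carbon losing its bond to oxygen is pseudo-axial: seen along the breaking bond, it lies nearer than that carbon's hydrogen to the carbon beyond the oxygen; the pseudo-equatorial arrangement was not computed, so this barrier is that of the pseudo-axial arrangement alone and is not shown to be the reaction's lowest. The saddle point and the minima on both sides were optimised at B3LYP-D3(BJ)/def2-SVP, and every other level is a single point on those geometries. At the transition state, the reacting atoms form a ring of six atoms.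

B: How high is the barrier to this saddle point, and how far does that number differ from level to level? What of the reaction energy?

A: Throughout, energies are given in electronic energy at B3LYP-D3(BJ)/def2-SVP in the gas phase and a barrier is counted from the reactant at its lowest located minimum, unless something else is named.

B: Shifts before barriers, then. Begin with the nearest name.

A: Set against B3LYP-D3(BJ)/def2-SVP, B3LYP/6-31G(d)//B3LYP-D3(BJ)/def2-SVP lowers the barrier, counted from the reactant at its lowest located minimum, by 1.1 kcal/mol; both barriers are in electronic energy in the gas phase.

B: And the next name, with its two basis sets?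

A: Set against B3LYP-D3(BJ)/def2-SVP, M06-2X/6-311+G(d,p)//B3LYP-D3(BJ)/def2-SVP raises the barrier, counted from the reactant at its lowest located minimum, by 7.0 kcal/mol; both barriers are in electronic energy in the gas phase. On the second basis set, set against B3LYP-D3(BJ)/def2-SVP, M06-2X/6-31G(d)//B3LYP-D3(BJ)/def2-SVP raises the barrier, counted from the reactant at its lowest located minimum, by 7.2 kcal/mol; both barriers are in electronic energy in the gas phase.

B: That leaves one level.

A: Set against B3LYP-D3(BJ)/def2-SVP, ωB97X-D/6-311+G(d,p)//B3LYP-D3(BJ)/def2-SVP raises the barrier, counted from the reactant at its lowest located minimum, by 5.7 kcal/mol; both barriers are in electronic energy in the gas phase.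

B: Now the barriers themselves, in that order.

A: With the saddle point and the minima on both sides kept as optimised at B3LYP-D3(BJ)/def2-SVP, the barrier in electronic energy above the reactant at its lowest located minimum in the gas phase comes to 23.7 kcal/mol at B3LYP-D3(BJ)/def2-SVP, 22.6 kcal/mol at B3LYP/6-31G(d), 30.7 kcal/mol at M06-2X/6-311+G(d,p), 30.9 kcal/mol at M06-2X/6-31G(d) and 29.4 kcal/mol at ωB97X-D/6-311+G(d,p).

B: And the energy of going from the vinyl ether to the allene aldehyde?

A: The rearrangement carries a reaction energy that comes to -30.7 kcal/mol between the reactant and the product, each at its lowest located minimum, in electronic energy at B3LYP-D3(BJ)/def2-SVP in the gas phase. Next comes a reaction energy that comes to -33.1 kcal/mol between the reactant and the product, each at its lowest located minimum, in electronic energy at B3LYP/6-31G(d)//B3LYP-D3(BJ)/def2-SVP in the gas phase. The step then shows a reaction energy that comes to -24.8 kcal/mol between the reactant and the product, each at its lowest located minimum, in electronic energy at M06-2X/6-311+G(d,p)//B3LYP-D3(BJ)/def2-SVP in the gas phase. Beside it stands a reaction energy that comes to -26.6 kcal/mol between the reactant and the product, each at its lowest located minimum, in electronic energy at M06-2X/6-31G(d)//B3LYP-D3(BJ)/def2-SVP in the gas phase. Closing the set is a reaction energy that comes to -28.9 kcal/mol between the reactant and the product, each at its lowest located minimum, in electronic energy at ωB97X-D/6-311+G(d,p)//B3LYP-D3(BJ)/def2-SVP in the gas phase.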